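The first structure is `CC1(C)C(=O)NC1O`, with labels `C[C:9]1(C)[C:2](=[O:5])[NH:7][CH:1]1O`. It holds one ring, of four members. Read round, the ring atoms are C9, C2, N7 and C1. C9 carries two methyl groups. C2 carries the doubly bonded oxygen O5. N7 carries a hydrogen, and C1 carries a hydroxyl group and a hydrogen. What does the opening step change in this ring? In step 1 C9-C2 and C1-N7 break.

Which molecules does that leave? The two bonds that break lie opposite each other in the ring. Cutting both divides the ring into two parts, each with two of the ring atoms. One part is `C[C:9](C)=[CH:1]O`, which holds C9 with its two methyl groups and C1 with its hydroxyl group. The other part is `[NH:7]=[C:2]=[O:5]`, a chain of three atoms, N7, C2 and O5, with a hydrogen on N7. In the drawings C9-C1 rises to a double bond. N7-C2 rises to a double bond as well. The ring is gone, and two molecules stand where one stood.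

What does the saddle point of this step look like? The reacting atoms form a ring of four atoms there. How long are the two breaking bonds in that picture? The optimised structure has 1.78 Å for C9-C2 and 2.43 Å for C1-N7 at the saddle point of step 1.

And how much bonding is left in them? By bond order is meant the Wiberg bond order in the IAO basis, by charge the IAO charge, at B3LYP-D3(BJ)/def2-SVP on the data set's geometries. On this measure the calculation finds a bond order of 0.57 for C9-C2 at the saddle point of step 1 and a bond order of 0.11 for C1-N7. The two ring bonds that are kept show a bond order of 1.23 for C9-C1 and a bond order of 1.59 for N7-C2.

How high does this saddle point stand?

A barrier counts from the side before its step, each molecule optimised on its own; all energies are electronic energies, without zero-point or thermal corrections, at B3LYP-D3/TZVP in the gas phase. The RGD1 data set reports no path followed from any of these saddle points at a DFT level: it tied each to its reaction by a trained classifier; the energies, at B3LYP-D3/TZVP, are the set's; the bond orders and charges, at B3LYP-D3(BJ)/def2-SVP on its geometries, are ours.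

For the opening of the ring the computed result is a barrier of 36.1 kcal/mol for step 1. Beside it stands a reaction energy of 8.3 kcal/mol for step 1.

With the two molecules reached, what do the two directions cost? From the products of step 1 the way back is lower than the way on: 27.8 kcal/mol back over step 1's saddle point, 46.0 kcal/mol on over step 2's.

How are the atoms to be named from here on? Labels run through the whole chain; which of several like atoms carries a label into the next step is our convention and no finding.

What is there to work with on the reactant side of the second step? Two molecules stand there, with no bond between them. `C[C:9](C)=[CH:1]O` has the double bond between C9 and C1. `[NH:7]=[C:2]=[O:5]` has two double bonds at C2, one to N7 and one to O5. Which of these two takes part, and which carbon of the alkene meets which atom? In step 2 C1-C2 and C9-O5 form. It is the double bond from C2 to O5 that is used. In the product C2 is bonded to C1, the carbon with the hydroxyl group, and O5 is bonded to C9, the carbon with the two methyl groups.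

What molecule does that give? It is `[H]/N=C1/OC(C)(C)[C@@H]1O`, with labels `[H]/[N:7]=[C:2]1/[O:5][C:9](C)(C)[C@@H:1]1O`. It holds one ring, of four members. The ring atoms are C1, C2, O5 and C9, three carbons and an oxygen. N7 stands outside the ring, doubly bonded to C2 and bearing a hydrogen. The hydroxyl group sits on C1 and the two methyl groups sit on C9, on both sides of this step. In the drawings C9-C1 drops to a single bond. C2-O5 drops to a single bond too. Two molecules have become one, and a ring has closed.

From the first structure to the last, by the labels: C1-C2 and C9-O5 are there at the end and were not at the start; C9-C2 and C1-N7 were there at the start and are not at the end.

What does the saddle point of the second step look like? Here too the reacting atoms form a ring of four atoms. How close have the two pairs of atoms come in that picture? The computed geometry shows 1.71 Å for C1-C2 and 2.27 Å for C9-O5 at the saddle point of step 2. The two forming bonds have a bond order of 0.66 for C1-C2 and a bond order of 0.15 for C9-O5. The two double bonds that are given up stand at a bond order of 1.15 for C9-C1 and a bond order of 1.47 for C2-O5.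

How high is this second saddle point above the two molecules? The calculation gives a barrier of 46.0 kcal/mol for step 2. With it comes a reaction energy of 10.7 kcal/mol for step 2. In the other direction there is a reverse barrier of 35.3 kcal/mol for step 2.

What can be said of the two steps laid end to end? Each step is an entry of its own in the data set; we have joined them: one entry's product side is the next entry's reactant side, and its energies in the two entries agree within 0.05 kcal/mol. Whether a molecule would take this road, the numbers do not say.

How is the height of a saddle point made up? The products of step 1 lie 8.3 kcal/mol above the starting molecule; step 2's barrier is 46.0 kcal/mol; so its saddle point lies 54.3 kcal/mol above the starting molecule.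

Where is the top of this road? The highest point of this chain is the saddle point of step 2, 54.3 kcal/mol above the starting molecule.

How do the largest barrier and the largest rise stand to each other? The largest barrier is step 2's, 46.0 kcal/mol; the largest rise, 54.3 kcal/mol, runs from the starting molecule to step 2's saddle point; both end at that saddle point: judged by electronic energy, no step of this chain is called the slowest.

And where does the last structure stand? This chain ends 19.0 kcal/mol above the starting molecule.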